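Take the step as drawn: `C/[CH:8]=[CH:3]/[CH:6]=[CH2:4].O=C1C[C:2](=[CH2:1])C(=O)O1>>C[C@H:8]1[CH:3]=[CH:6][CH2:4][C@@:2]2(CC(=O)OC2=O)[CH2:1]1`. In the open chain on the left, a methyl group sits on C8, and the other end of the chain, C4, is a bare methylene carbon. The second molecule is a five-membered ring with two carbonyl groups joined through a ring oxygen. Its C2 has a ring carbonyl on one side and a ring methylene on the other, and it carries C1, a methylene carbon outside the ring, through a double bond.

Two bonds form: C4-C2 and C8-C1. C2-C1, C4-C6 and C3-C8 each drop to a single bond, and C6-C3 rises to a double bond. The product has a new six-membered ring that shares C2 with the old five-membered ring, and the methyl group stays on C8. As drawn, from left to right, this step is a Diels-Alder reaction.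

At the saddle point the reacting atoms form a ring of six atoms, and the shape is exo. That saddle point and the minima on both sides were optimised at B3LYP-D3(BJ)/def2-SVP. Every other level here is a single point on those geometries.

When I read a barrier, I want its level beside it. How far does the number shift from one level to another on these structures? Which way does each shift go? And how high does each barrier come out?

Unless something else is named, an energy here is an electronic energy at B3LYP-D3(BJ)/def2-SVP in the gas phase, and a barrier is counted from the separated molecules.

To begin with the shifts, in electronic energy in the gas phase, the change from B3LYP-D3(BJ)/def2-SVP to B3LYP-D3(BJ)/def2-TZVP//B3LYP-D3(BJ)/def2-SVP raises the barrier, counted from the separated molecules, by 3.5 kcal/mol. Taking the next level, in electronic energy in the gas phase, the change from B3LYP-D3(BJ)/def2-SVP to M06-2X/def2-TZVP//B3LYP-D3(BJ)/def2-SVP raises the barrier, counted from the separated molecules, by 5.4 kcal/mol. With the remaining level, in electronic energy in the gas phase, the change from B3LYP-D3(BJ)/def2-SVP to ωB97X-D/def2-TZVP//B3LYP-D3(BJ)/def2-SVP raises the barrier, counted from the separated molecules, by 7.4 kcal/mol.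

Where, then, does each barrier stand? In the calculation, keeping the structures of the saddle point and of the minima on both sides as B3LYP-D3(BJ)/def2-SVP gave them, the barrier in electronic energy above the separated molecules in the gas phase is 9.9 kcal/mol at B3LYP-D3(BJ)/def2-SVP, 13.4 kcal/mol at B3LYP-D3(BJ)/def2-TZVP, 15.4 kcal/mol at M06-2X/def2-TZVP and 17.3 kcal/mol at ωB97X-D/def2-TZVP.

Now the reaction energies, in the same order of levels. The step as drawn has a reaction energy in electronic energy between the separate, relaxed molecules of the two sides at B3LYP-D3(BJ)/def2-SVP in the gas phase that comes to -42.9 kcal/mol. Next stands a reaction energy in electronic energy between the separate, relaxed molecules of the two sides at B3LYP-D3(BJ)/def2-TZVP//B3LYP-D3(BJ)/def2-SVP in the gas phase that comes to -35.2 kcal/mol. Then comes a reaction energy in electronic energy between the separate, relaxed molecules of the two sides at M06-2X/def2-TZVP//B3LYP-D3(BJ)/def2-SVP in the gas phase that comes to -42.6 kcal/mol. The remaining level gives a reaction energy in electronic energy between the separate, relaxed molecules of the two sides at ωB97X-D/def2-TZVP//B3LYP-D3(BJ)/def2-SVP in the gas phase that comes to -43.6 kcal/mol.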